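`C[C@@H:8]1[CH:2]=[C:4](OC(F)(F)F)[CH2:7][N:3]=[N:9]1`

Reading the ring as drawn, substituents and neighbours: C8 carries a methyl group and one hydrogen and is bonded to N9. C7 is a plain methylene bonded to N3. C4 stands next to C7 and carries a trifluoromethoxy group, and C2, next to C8, has just a hydrogen. The whole step: `C[C@@H:8]1[CH:2]=[C:4](OC(F)(F)F)[CH2:7][N:3]=[N:9]1>>C/[CH:8]=[CH:2]/[C:4](OC(F)(F)F)=[CH2:7].[N:3]#[N:9]`.

The ring has six atoms: C8, C2, C4, C7, N3 and N9. It holds two double bonds, one between N3 and N9 and one between C2 and C4. On the right-hand side the ring is gone: `[CH2:7]=[C:4](/[CH:2]=[CH:8]/C)OC(F)(F)F` is a diene, with the methyl group on C8 and the trifluoromethoxy group on C4, and `N#N` is dinitrogen.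

As drawn, from left to right, this step is a retro-Diels-Alder loss of dinitrogen from a 3,6-dihydropyridazine to a diene.

Bookkeeping: C8-N9 breaks and C7-N3 breaks, so two bonds break. C8-C2 rises to a double bond, C4-C7 rises to a double bond, C2-C4 drops to a single bond, and N3-N9 rises to a triple bond.

Next, what one would expect from these structures alone. The forecaster reasoned that the two carbon-nitrogen bonds would break in one continuous motion. The forecaster pictured a single saddle point with no intermediate on the way from ring to diene and dinitrogen. The forecaster argued that the departing dinitrogen would pull the step strongly downhill, so the transition state should come early. Both carbon-nitrogen bonds should then be only modestly stretched at the top. The forecaster thought that this would make the barrier low too. The forecaster reasoned that the two breaking bonds would differ. The forecaster expected partial radical or cationic character to be better supported at the secondary C8 than at the unsubstituted C7. The trifluoromethoxy group was expected to pull roughly alike on both ends of the alkene. The forecaster concluded that the methyl group would let C8-N9 run ahead of C7-N3.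

Now the path itself, from the reactant end on. Two conventions go down here. The bond orders are of Wiberg's kind, in the IAO basis and the charges are IAO charges. Barriers are counted from the minimum at the reactant end of the path; unless something else is named they are given in electronic energy, in the gas phase, at B3LYP-D3(BJ)/def2-SVP. The things to watch are the lengths and bond orders of C8-N9 and C7-N3.

The first stop is on the climb. At 25% of the stretch of the path in which the bonds change the electronic energy at B3LYP-D3(BJ)/def2-SVP in the gas phase is 8.1 kcal/mol above the minimum at the reactant end of the path, with C8-N9 at 1.82 Å (bond order 0.60), C7-N3 at 1.79 Å (0.63).

Where does the saddle point lie in the stretch? The transition state comes at 26% of the stretch of the path in which the bonds change. And how do the two bonds compare there? At the transition state, C8-N9 and C7-N3 are about equally far along. On position, the blind forecast that the transition state would be early holds: judged by how far the bond changes have come, the transition state is early.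

How high is the saddle point above the start? The computed climb is a barrier of 8.0 kcal/mol in electronic energy above the minimum at the reactant end of the path at B3LYP-D3(BJ)/def2-SVP in the gas phase. Right beside it stands a barrier of 11.0 kcal/mol in electronic energy above the minimum at the reactant end of the path at ωB97M-V/def2-TZVP//B3LYP-D3(BJ)/def2-SVP in the gas phase. The blind forecast of 24.0 kcal/mol for the barrier in electronic energy above the minimum at the reactant end of the path at B3LYP-D3(BJ)/def2-SVP in the gas phase came out 16.0 kcal/mol too high.

Which of the two carbon-nitrogen bonds moves sooner? A handy marker is the place in the stretch where each has come midway. C8-N9 is half changed at 34% of the stretch of the path in which the bonds change, and C7-N3 is half changed at 35% of that stretch. The blind forecast that C8-N9 would change before C7-N3 along the path does not hold: along the path C8-N9 and C7-N3 change together. As for the shape of the path, the forecast that the path would run in one stage holds: along the path the bonds change in one stage.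

The middle of the stretch is worth a look at the same pair of bonds. At 50% of the stretch of the path in which the bonds change the electronic energy at B3LYP-D3(BJ)/def2-SVP in the gas phase is 0.6 kcal/mol below the minimum at the reactant end of the path, with C8-N9 at 2.07 Å (bond order 0.26), C7-N3 at 2.06 Å (0.27).

The last stop lies toward the close of the stretch, with the same pair still in view. At 96% of that stretch the energy is -22.4 kcal/mol, with C8-N9 at 2.49 Å (bond order 0.05), C7-N3 at 2.53 Å (0.05). The point at 96% of that stretch is not the path's end: its energy stands 11.5 kcal/mol above the minimum at the product end of the path. The calculation gives a -33.9 kcal/mol reaction energy in electronic energy between the minima at the two ends of the path at B3LYP-D3(BJ)/def2-SVP in the gas phase.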